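At the reactant end of the path stand two partners. One partner, `[CH2:2]=[N+:4](C)[N-:8]C(=O)C(F)(F)F`, has a formally positive nitrogen, N4, which holds a methyl group and a double bond to the methylene carbon C2. N4 is also bonded to N8, a formally negative nitrogen that bears the trifluoroacetyl group. The other partner, `[CH2:9]=[C:7](C)C`, has a double bond between C7, which carries two methyl groups, and the methylene carbon C9. The reaction as drawn is `C[N+:4](=[CH2:2])[N-:8]C(=O)C(F)(F)F.C[C:7](C)=[CH2:9]>>C[N:4]1[CH2:2][C:7](C)(C)[CH2:9][N:8]1C(=O)C(F)(F)F`. The step drawn here, read from left to right, is a 1,3-dipolar cycloaddition of an azomethine imine to an alkene.

Two bonds form. The new bond C2-C7 joins the methylene carbon of the one partner to the dimethyl-substituted carbon of the other. The new bond N8-C9 joins the negative nitrogen to the methylene carbon of the alkene. C2-N4 drops to a single bond, and C7-C9 drops to a single bond. The carbonyl group and the three fluorine atoms stand outside the drawn bond changes. The drawn product, `C[N:4]1[CH2:2][C:7](C)(C)[CH2:9][N:8]1C(=O)C(F)(F)F`, contains a five-membered ring with two adjacent nitrogens. In that ring N4 and N8 stay joined to each other, N4 bears the methyl group and N8 the trifluoroacetyl group, and the formal charges are gone. C2 and C9 remain methylene carbons, and C7 has four carbon neighbours: C2, C9 and two methyl carbons.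

Now to the energies and the bond orders. For what comes next, the level is B3LYP-D3(BJ)/def2-SVP in the gas phase and the energies are given in electronic energy, unless something else is named; a barrier is counted from the complex of the two partners. By bond order is meant the Wiberg bond order in the IAO basis, by charge the IAO charge. The path runs in one stage. The atoms to look at are C2 and C7 on one side, and N8 and C9 on the other. The point at 3% of the stretch of the path in which the bonds change has an electronic energy at B3LYP-D3(BJ)/def2-SVP in the gas phase of 5.5 kcal/mol above the complex of the two partners, with 2.80 Å for C2-C7 (bond order 0.05), 2.63 Å for N8-C9 (0.06).

Where does the transition state lie? The transition state comes at 45% of the stretch of the path in which the bonds change. How far have the bond changes come there? Judged by how far the bond changes have come at the transition state, 33% on average (under 40% early, over 60% late), the transition state is early; the per cent of the stretch says where it lies on the way, which is another measure. How high is the barrier? The calculation gives a 12.4 kcal/mol barrier at B3LYP-D3(BJ)/def2-SVP in the gas phase, in electronic energy, above the complex of the two partners. Beside it stands a 16.1 kcal/mol barrier at ωB97M-V/def2-TZVP//B3LYP-D3(BJ)/def2-SVP in the gas phase, in electronic energy, above the complex of the two partners.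

The atoms to look at again are C2 and C7, and N8 and C9. The point at 76% of the stretch of the path in which the bonds change has an electronic energy at B3LYP-D3(BJ)/def2-SVP in the gas phase of 3.1 kcal/mol below the complex of the two partners, with 1.71 Å for C2-C7 (bond order 0.84), 1.98 Å for N8-C9 (0.66). At 76% of that stretch the path is not yet at its end: the energy there lies 32.4 kcal/mol above the minimum at the product end of the path. The calculation arrives at a -35.5 kcal/mol reaction energy at B3LYP-D3(BJ)/def2-SVP in the gas phase, in electronic energy, between the minima at the two ends of the path.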